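How high is the barrier of this rearrangement, and how far have its two changing bonds come at the transition state?

Let us begin with what the forecaster could see, and what it could not. It had the structures, the bonds that change, the level and the medium; it had no number from the calculation. The step in front of it was this one: `C[N+:2](C)([O-:8])[CH2:4]/[CH:3]=[CH:9]/C(F)(F)F>>C[N:2](C)[O:8][C@@H:9](C(F)(F)F)[CH:3]=[CH2:4]`. As drawn, from left to right, this step is a [2,3]-Meisenheimer rearrangement of an allylic amine oxide.

Read the drawing slowly, atom by atom. On the left, N2 carries two methyl groups, O8 and C4, with a formal plus charge on N2 and a formal minus charge on O8. C4 is a methylene group joined to C3, C3 is joined by a double bond to C9, and C9 bears the trifluoromethyl group. On the right, the formal charges are gone: O8 stays on N2, and it is now bonded to C9. So C9-O8 forms and C4-N2 breaks. Along the carbon chain, C9-C3 drops to a single bond and C3-C4 rises to a double bond, which leaves a vinyl group on C9.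

Now for the forecaster's reasoning. The forecaster thought that a step of this kind should run readily. It reasoned that the trifluoromethyl group would make C9 more open to attack by the oxygen, and it assumed that this would lower the barrier somewhat. The forecaster argued that the product should lie below the reactant, since a carbon-oxygen bond would replace a weaker carbon-nitrogen bond and the separated charges would be neutralised. It concluded that the transition state would be early. The forecaster pictured C4-N2 as only partly stretched at that point, and it pictured C9-O8 as still long. The forecaster concluded with one figure for the barrier and one length for each bond.

Let us go through the calculation one item at a time, beginning with the bond that breaks. The reactant has C4-N2 measuring 1.53 Å at the reactant end of the path, and the saddle point has C4-N2 measuring 2.15 Å at the transition state. The forecast of 2.02 Å for C4-N2 is 0.13 Å shorter than the calculated value and counts as a hit.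

Next comes the bond that forms. The product has C9-O8 measuring 1.42 Å at the product end of the path, and the saddle point has C9-O8 measuring 2.18 Å at the transition state. The forecast of 2.20 Å for C9-O8 is 0.02 Å longer than the calculated value and counts as a hit.

This saddle point carries a single imaginary frequency of 120i cm-1. Of the stretching of the two forming and breaking bonds in the imaginary mode, C4-N2 makes up 57%, and the other bond supplies the remainder: of the stretching of the two forming and breaking bonds in the imaginary mode, C9-O8 makes up 43%.

Your first question was the height of the climb, and for that we need a convention. Please, unless the sentence names something else, read every energy as free energy (low modes after Grimme, 1 atm) at ωB97M-V/def2-TZVP on geometries from B3LYP-D3(BJ)/def2-SVP in the gas phase and every barrier as measured from the minimum at the reactant end of the path. On those terms, with the saddle point and the minima on both sides kept as optimised at B3LYP-D3(BJ)/def2-SVP, the barrier in free energy (low modes after Grimme, 1 atm) above the minimum at the reactant end of the path in the gas phase comes to 8.9 kcal/mol at B3LYP-D3(BJ)/def2-SVP, 10.5 kcal/mol at B3LYP-D3(BJ)/6-31G(d), 14.7 kcal/mol at PBE0-D3(BJ)/def2-TZVP, 18.4 kcal/mol at ωB97X-D/6-311+G(d,p) and 19.4 kcal/mol at ωB97M-V/def2-TZVP. The blind forecast of 17.0 kcal/mol for the barrier in free energy (low modes after Grimme, 1 atm) above the minimum at the reactant end of the path at ωB97M-V/def2-TZVP//B3LYP-D3(BJ)/def2-SVP in the gas phase lies 2.4 kcal/mol under the calculated value. Beyond the saddle point the path ends with a reaction energy of -14.4 kcal/mol at ωB97M-V/def2-TZVP//B3LYP-D3(BJ)/def2-SVP in the gas phase, in free energy (low modes after Grimme, 1 atm), between the minima at the two ends of the path.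

Your second question concerns the bonds at the saddle point, and again a definition comes in handy: by bond order is meant the Wiberg bond order in the IAO basis, by charge the IAO charge, at B3LYP-D3(BJ)/def2-SVP. The calculation has C9-O8 with a bond order of 0.29 at the transition state and C4-N2 with a bond order of 0.35. In the carbon chain it has C3-C4 with a bond order of 1.42 and C9-C3 with a bond order of 1.52. Measured as progress, C9-O8 has covered 29% of the way to its product bond order, while C4-N2 has covered 61% of the way to its product bond order. C4-N2 is further along than C9-O8 at the transition state. On average the two forming and breaking bonds stand at 45% of their change in bond order at the transition state, and the step has a synchronicity of 0.64 at the transition state. As to the place of the saddle point along the path, the blind forecast that the transition state would be early does not hold: the transition state is central.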